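`C[C-:2]=[N+:8]=[C:4](O)[C:7](C)=[CH2:9]`

What has to change here? C9-C2 forms, and that is the one new bond. Along with it, C9-C7 drops to a single bond, C4-C7 rises to a double bond, and C4-N8 drops to a single bond. All of this can be read off the open chain `C[C-:2]=[N+:8]=[C:4](O)[C:7](C)=[CH2:9]` and the product `C[C:2]1=[N:8][C:4](O)=[C:7](C)[CH2:9]1`.

In the chain, C2 bears the formal negative charge and N8 the positive one. C9 is the methylene end of the alkene, C7 carries a methyl group, and C4 carries the hydroxyl group. The path from C2 runs through N8, C4 and C7 to C9, so joining the two ends closes a ring, and both formal charges are gone in the product. At the saddle point the reacting atoms form a ring of five atoms.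

So much for the drawing. How high is the climb to that saddle point? And how far does the answer depend on the level at which it is asked? Before any energy means anything, its conventions have to be known: the level is B3LYP-D3(BJ)/def2-SVP in the gas phase and the energies are given in electronic energy, unless something else is named; a barrier is counted from the minimum at the reactant end of the path. The saddle point and the minima on both sides were optimised there, and every other level enters as a single point on those structures.

The geometry's own level comes first, and the optimised structures give a barrier of 8.4 kcal/mol in electronic energy above the minimum at the reactant end of the path at B3LYP-D3(BJ)/def2-SVP in the gas phase.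

What remains when the same structures are evaluated a second time? The single points yield a barrier of 9.5 kcal/mol in electronic energy above the minimum at the reactant end of the path at B3LYP/def2-SVP//B3LYP-D3(BJ)/def2-SVP in the gas phase.

And with the third level? There the calculation finds a barrier of 6.7 kcal/mol in electronic energy above the minimum at the reactant end of the path at ωB97M-V/def2-TZVP//B3LYP-D3(BJ)/def2-SVP in the gas phase.

The sceptic then asks about the other end of the path. The geometry's own level gives a -49.5 kcal/mol reaction energy in electronic energy between the minima at the two ends of the path at B3LYP-D3(BJ)/def2-SVP in the gas phase. Next comes a -48.8 kcal/mol reaction energy in electronic energy between the minima at the two ends of the path at B3LYP/def2-SVP//B3LYP-D3(BJ)/def2-SVP in the gas phase. The third value is a -56.4 kcal/mol reaction energy in electronic energy between the minima at the two ends of the path at ωB97M-V/def2-TZVP//B3LYP-D3(BJ)/def2-SVP in the gas phase.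

One question is left: what is the shift of the barrier against the geometry's own level? In the calculation, set against B3LYP-D3(BJ)/def2-SVP, ωB97M-V/def2-TZVP//B3LYP-D3(BJ)/def2-SVP lowers the barrier, counted from the minimum at the reactant end of the path, by 1.7 kcal/mol, both in electronic energy in the gas phase.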